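`C/[C:7](=[CH:4]/[C:3](c1ncco1)=[O:8])[O:2][SiH:9](C)C`

C7 carries a methyl group and O2, and O2 carries the dimethylsilyl group, whose silicon is Si9. C7 is double-bonded to C4, which bears one hydrogen. C4 is joined to the carbonyl carbon C3, and C3 holds O8 and an oxazole ring. The whole change is drawn as `C/[C:7](=[CH:4]/[C:3](c1ncco1)=[O:8])[O:2][SiH:9](C)C>>C[C:7](/[CH:4]=[C:3](/c1ncco1)[O:8][SiH:9](C)C)=[O:2]`. As drawn, from left to right, this step is a 1,5-shift of a silyl group between the two oxygens of a silyl enol ether of a 1,3-dicarbonyl compound.

Which bonds must change? O8-Si9 forms and O2-Si9 breaks. In the drawing, C7-O2 rises to a double bond and C3-C4 rises to a double bond. O8-C3 drops to a single bond, and C4-C7 drops to a single bond.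

How high should the barrier be? The forecaster pictured a cyclic transition state, with silicon briefly bonded to both oxygens. It reasoned that silicon would expand its coordination readily and that the conjugated chain would hold the two oxygens close. It expected the forming bond to compensate for the breaking one almost synchronously. The forecaster expected a low barrier.

What should separate the two sides in energy? The forecaster reasoned that the two sides were isomers with nearly identical bonding. It expected a slight gain for the product, with the oxygen and the oxazole ring on one carbon and the acetyl group at the far end of the chain. The forecaster expected a modestly downhill reaction.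

How high does the saddle point stand? Barriers are counted from the reactant at its lowest located minimum; unless something else is named they are given in electronic energy, in the gas phase, at ωB97M-V/def2-TZVP//B3LYP-D3(BJ)/def2-SVP. The calculation finds a barrier of 7.9 kcal/mol in electronic energy above the reactant at its lowest located minimum at ωB97M-V/def2-TZVP//B3LYP-D3(BJ)/def2-SVP in the gas phase. The blind forecast of 14.0 kcal/mol for the barrier in electronic energy above the reactant at its lowest located minimum at ωB97M-V/def2-TZVP//B3LYP-D3(BJ)/def2-SVP in the gas phase lies 6.1 kcal/mol over the calculated value.

What happens to that number as the kind of energy changes? Zero-point energy is the vibrational energy a molecule keeps even in its lowest state. Adding this term brings a barrier of 7.8 kcal/mol in electronic energy with zero-point energy above the reactant at its lowest located minimum at ωB97M-V/def2-TZVP//B3LYP-D3(BJ)/def2-SVP in the gas phase. Enthalpy comes next, with a barrier of 7.1 kcal/mol in enthalpy above the reactant at its lowest located minimum at ωB97M-V/def2-TZVP//B3LYP-D3(BJ)/def2-SVP in the gas phase. Free energy stands at a barrier of 9.5 kcal/mol in free energy (harmonic, 1 atm) above the reactant at its lowest located minimum at ωB97M-V/def2-TZVP//B3LYP-D3(BJ)/def2-SVP in the gas phase. The treatment of the low modes leads to a barrier of 8.8 kcal/mol in free energy (low modes after Grimme, 1 atm) above the reactant at its lowest located minimum at ωB97M-V/def2-TZVP//B3LYP-D3(BJ)/def2-SVP in the gas phase. A change of standard state gives a barrier of 9.5 kcal/mol in free energy (harmonic, 1 M) above the reactant at its lowest located minimum at ωB97M-V/def2-TZVP//B3LYP-D3(BJ)/def2-SVP in the gas phase, and with the low modes so treated it gives a barrier of 8.8 kcal/mol in free energy (low modes after Grimme, 1 M) above the reactant at its lowest located minimum at ωB97M-V/def2-TZVP//B3LYP-D3(BJ)/def2-SVP in the gas phase.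

Do other levels move the number? Keeping the structures of the saddle point and of the minima on both sides as B3LYP-D3(BJ)/def2-SVP gave them, the barrier in electronic energy above the reactant at its lowest located minimum in the gas phase is 8.0 kcal/mol at B3LYP-D3(BJ)/def2-SVP, 8.8 kcal/mol at B3LYP-D3(BJ)/def2-TZVP, 8.2 kcal/mol at M06-2X/6-31G(d) and 7.9 kcal/mol at ωB97M-V/def2-TZVP. Set against the geometry's own level, going from B3LYP-D3(BJ)/def2-SVP to B3LYP-D3(BJ)/def2-TZVP//B3LYP-D3(BJ)/def2-SVP, in electronic energy in the gas phase, moves the barrier, counted from the reactant at its lowest located minimum, by 0.7 kcal/mol, which counts as about the same. In the same comparison, going from B3LYP-D3(BJ)/def2-SVP to M06-2X/6-31G(d)//B3LYP-D3(BJ)/def2-SVP, in electronic energy in the gas phase, moves the barrier, counted from the reactant at its lowest located minimum, by 0.1 kcal/mol, which counts as about the same.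

What do continuum models of a solvent do? For toluene, going from the gas phase to a conductor-like polarizable continuum model of toluene at B3LYP-D3(BJ)/def2-SVP, in electronic energy, moves the barrier, counted from the reactant at its lowest located minimum, by 0.4 kcal/mol, which counts as about the same. With its other model, going from the gas phase to the SMD (solvation model based on density) continuum model of toluene at B3LYP-D3(BJ)/def2-SVP, in electronic energy, moves the barrier, counted from the reactant at its lowest located minimum, by 0.5 kcal/mol, which counts as about the same. For acetonitrile, going from the gas phase to a conductor-like polarizable continuum model of acetonitrile at B3LYP-D3(BJ)/def2-SVP, in electronic energy, moves the barrier, counted from the reactant at its lowest located minimum, by 0.8 kcal/mol, which counts as about the same. With its other model, going from the gas phase to the SMD (solvation model based on density) continuum model of acetonitrile at B3LYP-D3(BJ)/def2-SVP, in electronic energy, lowers the barrier, counted from the reactant at its lowest located minimum, by 1.1 kcal/mol.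

Where does the step lead? The step ends with a reaction energy of 0.3 kcal/mol in electronic energy between the minima at the two ends of the path at ωB97M-V/def2-TZVP//B3LYP-D3(BJ)/def2-SVP in the gas phase. The calculation also gives a reaction energy of 0.3 kcal/mol in electronic energy between the separate, relaxed molecules of the two sides at ωB97M-V/def2-TZVP//B3LYP-D3(BJ)/def2-SVP in the gas phase. Beside these stands a reaction energy of 0.0 kcal/mol in electronic energy between the minima at the two ends of the path at B3LYP-D3(BJ)/def2-SVP in the gas phase. The blind forecast of -2.0 kcal/mol for the reaction energy in electronic energy between the separate, relaxed molecules of the two sides at ωB97M-V/def2-TZVP//B3LYP-D3(BJ)/def2-SVP in the gas phase lies 2.3 kcal/mol under the calculated value.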